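On seeing `C[C:3](C)=[CH:6][CH2:2][S@:9](C)=[N:8]C(=O)CC#N>>C[C:3](C)([CH:6]=[CH2:2])[N:8](C(=O)CC#N)[S:9]C`, the forecaster pictured a single cyclic shift. As drawn, from left to right, this step is a [2,3] rearrangement of an allyl sulfilimine to an N-allyl sulfenamide. In the reactant, C3 carries two methyl groups and is double-bonded to C6, and C6 is joined to the methylene carbon C2. C2 is bonded to S9, which bears a methyl group and, as drawn, a double bond to N8. N8 bears an acyl group that ends in a cyano group. In the product, N8 is bonded to C3 and to S9 and keeps its acyl group, while C2 has become the terminal carbon of a vinyl group on C3. C3-N8 forms and C2-S9 breaks; C3-C6 and N8-S9 drop to single bonds and C6-C2 rises to a double bond.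

The forecaster reasoned that C2-S9 would loosen and that N8 would attack C3 in the same motion. It argued that a weak, polarised sulfur-carbon bond and an ylide-type sulfur-nitrogen bond would be traded for a strong carbon-nitrogen bond, so the step should be strongly exergonic. The two methyl groups on C3 should resist the approach of nitrogen, but they should also support positive character at C3. The forecaster judged that this electronic help would outweigh the resistance. The acyl group should reduce the nucleophilicity of N8 somewhat, but it should also make the sulfur-nitrogen bond more ionic, and that should favour heterolytic loosening of C2-S9. The forecaster inferred a free-energy barrier from these effects. The forecaster concluded that so exergonic a step should have an early transition state. It expected C2-S9 to be stretched well beyond its normal length, and it expected C3-N8 to be still long and only partly formed.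

Unless something else is named, an energy here is a free energy (low modes after Grimme, 1 atm) at ωB97M-V/def2-TZVP on geometries from B3LYP-D3(BJ)/def2-SVP in the gas phase and a barrier is counted from the reactant at its lowest located minimum. For the overall change the calculation has a reaction energy of -10.1 kcal/mol at ωB97M-V/def2-TZVP//B3LYP-D3(BJ)/def2-SVP in the gas phase, in free energy (low modes after Grimme, 1 atm), between the reactant and the product, each at its lowest located minimum. The climb to the saddle point comes out as a 25.5 kcal/mol barrier at ωB97M-V/def2-TZVP//B3LYP-D3(BJ)/def2-SVP in the gas phase, in free energy (low modes after Grimme, 1 atm), above the reactant at its lowest located minimum. The blind forecast of 18.0 kcal/mol for the barrier in free energy (low modes after Grimme, 1 atm) above the reactant at its lowest located minimum at ωB97M-V/def2-TZVP//B3LYP-D3(BJ)/def2-SVP in the gas phase proved 7.5 kcal/mol too low.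

Next comes the geometry, starting from the bond that breaks, with C2-S9 measuring 1.86 Å at the reactant end of the path. The optimised saddle point has C2-S9 measuring 2.45 Å at the transition state. The forecast of 2.45 Å for C2-S9 proved exactly right, which counts as a hit. On the side of the new bond, the same structure shows C3-N8 measuring 2.41 Å. The forecast of 2.15 Å for C3-N8 proved 0.26 Å too short. The path ends with C3-N8 measuring 1.52 Å at the product end of the path.

The charges are IAO charges and the bond orders are of Wiberg's kind, in the IAO basis, at B3LYP-D3(BJ)/def2-SVP. The saddle point carries a C3-N8 bond order of 0.20 at the transition state and a C2-S9 bond order of 0.36. Within the allyl unit it carries a C6-C2 bond order of 1.46 and a C3-C6 bond order of 1.44. Sulfur has a charge of 0.85 e on S9 at the reactant end of the path and a charge of 0.51 e on S9 at the transition state. Its partner nitrogen has a charge of -0.69 e on N8 at the reactant end of the path and a charge of -0.58 e on N8 at the transition state.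

How far has each bond come? C3-N8 has made 22% of its change in bond order, and C2-S9 has made 59% of its change in bond order. C2-S9 is further along than C3-N8 at the transition state. The two forming and breaking bonds have made 40% of their change in bond order on average at the transition state. The blind forecast that the transition state would be early does not hold: this is a central transition state.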